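What could the forecaster see? It had the structures, the bonds that change and the question being asked, but no energy and no length from the calculation. You start from the same place, so here is the step as drawn: `Fc1ccc(/[C:9](C)=[NH+:5]/c2c(C)cc(cc2)NS(=O)(=O)c2ccccc2)cc1.c1c[cH:7][c:4](C)[nH:6]1.c1cccc(c1)OP(=O)(Oc1ccccc1)[O-]>>c1cc(ccc1[C@:9](C)([C@H:7]1[C:4](=[NH+:6]C=C1)C)[NH:5]c1c(C)cc(cc1)NS(=O)(c1ccccc1)=O)F.c1cc(OP(Oc2ccccc2)(=O)[O-])ccc1`.

What happens here is an addition of an indole or pyrrole to an iminium ion, with a phosphate beside both.

Read the drawing with me. C7 of the pyrrole ring bonds to C9 of the substrate. C9-C7 forms, C9-N5 drops to a single bond, C7-C4 drops to a single bond and C4-N6 rises to a double bond. The positive charge is drawn on N5 in the substrate and on N6 in the product. The diphenyl phosphate is drawn the same on both sides.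

What barrier should all this cost? The forecaster reasoned that several features would raise it. It expected a quaternary centre to form at C9, with the methyl group and the two aryl rings in the way of the attack. The forecaster thought those rings would spread the positive charge and weaken the electrophile. It judged that the phosphate would tame the electrophile further in a tight ion pair. The forecaster argued that attack through C7 should be less favourable than attack at the free alpha position. It reasoned that dearomatising the ring would add to the cost. On the other side, the forecaster judged that pyrrole should be a very strong nucleophile. It argued that a cation meeting a neutral partner in an organised assembly should hold the barrier down. And the forming bond? The forecaster reasoned that the product would lie uphill, and that the transition state should be somewhat late. It judged that C9-C7 should stay long there all the same.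

Now the calculation. The origin of both geometries and energies is a neural network potential named OrbMol v2. Before you read any energy, barriers count from the path's first minimum, in gas-phase electronic energy, unless said otherwise; at the start of the path the molecules form one complex.

How high is the climb? The step has a barrier that comes to 23.6 kcal/mol. The blind guess of 15.0 kcal/mol for the barrier turned out 8.6 kcal/mol too low. The path began from a single starting conformer.

And the product side? Here you read a reaction energy of 16.5 kcal/mol between the two end minima, the products staying together as an ion pair.

Turn to the bonds at the transition state. Bond orders are of Wiberg's kind, by GFN2-xTB. The transition state shows a C9-C7 bond order of 0.49 in the transition state, beside a C9-N5 bond order of 1.23. In the pyrrole ring it shows a C7-C4 bond order of 1.19 and a C4-N6 bond order of 1.45.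

What of the distance itself? The computation yields a C9-C7 separation of 1.59 Å in the path's last minimum, beside C9-C7 of length 1.96 Å at the transition state. The forecast of 2.10 Å for C9-C7 turned out 0.14 Å too long. The potential stands in for ωB97M-V in def2-TZVPD. The energy of the saddle point was raised by four tenths of a kcal/mol, to match DFT on like steps.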